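Across this step every bond stays in place, and each substituent keeps its ring on both sides of the passage; only the rotational position of one aryl ring against its partner is altered. The step, each time, is the passage of two joined aromatic rings through one plane. The series below puts this motion on a common footing, with a biaryl axis, a fluorinated benzene ring on one side and a fused ring system on the other. The source of the geometries and energies is OrbMol v2 (a neural network potential).

We begin with `O=c1n(-c2c(F)cccc2F)c2nc[n:2][c:5](-[c:1]3[c:3](F)ccc[cH:7]3)[c:8]2[nH:6]1` (compound P), where C5-C1 links a benzene ring to a pyrimidine ring fused to a cyclic urea. One urea nitrogen carries a difluorophenyl group, and the other, bonded to C8, carries H6. Of the four atoms beside the axis of compound P, N2 is bare, C8 belongs to a fused ring, C7 bears a hydrogen and C3 bears a fluorine.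

In `COc1ccc(S(=O)(=O)N2CCc3cc[cH:12][c:10](-[c:11]4[c:13](F)c(F)c(F)c(F)[c:15]4[F:14])[c:16]32)cc1` (compound Q), C11-C10 joins a pentafluorophenyl ring to the benzene ring of an indoline. The indoline nitrogen, bonded to C16, carries a sulfonyl group that leads on to a methoxyphenyl ring. Around C11-C10 of compound Q, C15 bears a fluorine, C13 bears a fluorine, C16 belongs to a fused ring and C12 bears a hydrogen.

In `O=C(c1ccccc1)n1c2ccc(Cl)c[c:20]2[c:17](-[c:21]2[cH:19]ccc[c:24]2F)[c:22]1[C:23](=O)O` (compound R), C17-C21 joins a benzene ring to the pyrrole ring of an indole. That indole carries a chlorine on its benzene ring and a benzoyl group on its nitrogen, and C23 is the carbon of a carboxylic acid group attached at C22. Around C17-C21 of compound R, C20 belongs to a fused ring, C22 bears an acyl carbon, C19 bears a hydrogen and C24 bears a fluorine.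

The discussion now turns from the drawings to the energies. The potential aims to copy ωB97M-V with def2-TZVPD. How do the barriers rank once each ring has been carried through the plane of its partner? The scale is gas-phase electronic energy, from the starting form.

The calculation locates a saddle point 5.9 kcal/mol above the start for compound P. Each barrier comes from one starting conformer only. Going through the plane brings C8 of compound P past C7 and N2 past C3. At the top the twist of one ring against the other of compound P comes to 0°; it is about 50° at the outset and about 50° at the finish. Where C8 of compound P passes C7, H6···H7 closes to 1.78 Å at the top. The end minus the start of compound P comes to 0.0 kcal/mol, and the two count as level.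

The same motion then requires a barrier of 20.5 kcal/mol for compound Q. At the top C15 of compound Q faces C12 and C13 faces C16. The angle between the two ring planes of compound Q moves from about 60° through 14° at the top to about 60°. At the top, where C15 of compound Q meets C12, F14···H12 is down to 1.98 Å. The end minus the start of compound Q comes to 0.0 kcal/mol, and the two count as level.

The sequence ends with a saddle point 12.5 kcal/mol above the start for compound R. In the flat form of compound R C22 lines up with C19, and C20 with C24. The twist of one ring against the other of compound R moves from about 60° through 2° at the top to about 55°. The group joined through C23-C22 of compound R turns as well. At the top, where C22 of compound R meets C19, C23···H19 is down to 2.14 Å. Each molecule has a single computed transition state here, and others may exist. The end of compound R lies at 0.1 kcal/mol against the start, which counts as level. The molecules differ in more than the groups beside the axis.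

With every barrier in hand, the question posed above has its answer. From the lowest barrier to the highest the order is compound P, compound R, compound Q.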